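Question: for the step `C=C(C)[C:3](N)([OH:6])[NH:7][CH2:4]C>>[H]/[N:7]=[C:3](/N)C(=C)C.C[CH2:4][OH:6]`, how high is the barrier, how long are the breaking bonds at the saddle point, and where between the two sides does the transition state stand?

The forecaster's first thought on seeing the structures was that an ethyl carbon would have to be handed from nitrogen to oxygen inside a small ring. The drawn structures show what has to change. In the reactant `C=C(C)[C:3](N)([OH:6])[NH:7][CH2:4]C`, C3 carries an amino group, the hydroxyl oxygen O6, the nitrogen N7 and an isopropenyl group, and N7 carries the methylene carbon C4 of an ethyl group. On the product side stand `[H]/[N:7]=[C:3](/N)C(=C)C` and `C[CH2:4][OH:6]`. Between the two pictures C4-O6 forms, C4-N7 breaks, O6-C3 breaks, and C3-N7 rises to a double bond. The reacting atoms C3, O6, C4 and N7 form a ring of four atoms at the transition state.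

The forecaster reasoned that a saturated carbon bound in part to both heteroatoms within so small a ring would be poorly aligned for the transfer. It reasoned that the cost should therefore be much greater than that of a proton moved in a ring of the same kind. The forecaster thought that the amino group on C3 and the isopropenyl group would steady the developing amidine as the oxygen departs. It thought that the lone pair on N7 would push into the new double bond, and that this would take something off the cost. The forecaster judged that the squeezing of carbon into the ring would nevertheless decide the barrier. On the geometry, the forecaster expected C4-N7 to be strongly stretched at the transition state. It expected O6-C3 to be stretched by a smaller amount, since the forecaster assumed that the imine would not yet be complete there. The forecaster argued that a geometric bottleneck and not the energy balance should fix the position of the transition state, so it expected a central one.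

The RGD1 data set gives the saddle point and the energies: electronic energies at B3LYP-D3/TZVP in the gas phase, each side as the set optimised it, each molecule on its own. Ours, on the set's geometries, are the bond orders (Wiberg, IAO basis) and the IAO charges, at B3LYP-D3(BJ)/def2-SVP. The set assigned the saddle point to this reaction with a trained classifier, and it reports no path followed from it at a DFT level.

The geometry comes before the energies. For the bond from the ethyl carbon to nitrogen, the optimised saddle point has a C4-N7 distance of 2.35 Å at the transition state. The forecast of 2.10 Å for C4-N7 was 0.25 Å too short. The bond from the tetrahedral carbon to oxygen comes next, and the same structure shows an O6-C3 distance of 1.65 Å. As to that length, the forecast of 1.90 Å for O6-C3 was 0.25 Å too long. The new bond completes the ring, with a C4-O6 distance of 2.06 Å.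

The bond orders describe the same picture in another measure. The calculation assigns a bond order of 0.40 for C4-N7 and a bond order of 0.61 for O6-C3. The forming bond has a bond order of 0.39 for C4-O6, and the bond drawn double in the amidine has a bond order of 1.26 for C3-N7. On how far each breaking bond has come: C4-N7 has made 61% of its change in bond order, and O6-C3 has made 33% of its change in bond order. For the new bond, C4-O6 has made 40% of its change in bond order. Two of the pairs can be compared directly: at the transition state, C4-N7 is further along than C4-O6, and at the transition state, O6-C3 is less advanced than C4-N7. Over the whole set, on average the three forming and breaking bonds stand at 45% of their change in bond order at the transition state. On the position of the saddle point between the two sides: the blind forecast that the transition state would be central holds: the transition state is central.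

Now the energies. The balance of the step comes out as a reaction energy of 7.8 kcal/mol. For the way back, amidine and ethanol face a reverse barrier of 79.6 kcal/mol above the separate products. In the forward direction the data set has an 87.4 kcal/mol barrier above the reactant. The blind forecast of 60.0 kcal/mol for the barrier was 27.4 kcal/mol too low.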